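Study note on one step, drawn as `C[C@@](C#Cc1ccc2nccc(-c3cn[nH]c3)c2c1)(c1ccccn1)[OH:6].CC(C)[C:4](=O)[n+:9]1ccc(N2CCCC2)cc1.CC(=O)[O-:5]>>CC(C)[C:4](=O)[O:6][C@](C)(C#Cc1ccc2nccc(-c3cn[nH]c3)c2c1)c1ccccn1.CC(=O)[OH:5].c1c[n:9]ccc1N1CCCC1`. The forecaster thought of one concerted general-base event. The forecaster saw the drawings, the changing bonds, the method and what was asked, but no number. The forecaster assumed that proton removal and attack on C4 would run as one event, with acetate held next to the cation as its counterion. The forecaster reasoned that strong donation from the pyrrolidino group should stabilise the cation and make C4 less electrophilic than it might be. The isopropyl group next to C4 was expected to add hindrance. The forecaster judged that the tertiary alcohol should pay a real cost as O6 approached C4. The slim alkyne was expected to ease this a little. The alkynyl and pyridyl groups were expected to make the hydroxyl somewhat more acidic and O6 less nucleophilic.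

The forecaster pictured a tight ion pair in the gas phase, with acetate bound at the hydroxyl. The forecaster argued that acetate should stay bound while the proton shifted. The forecaster reasoned that charge should separate no further, since the cation would neutralise the alkoxide character. The barrier was expected to stand above that of a primary alcohol because of the hindrance. O6-C4 at the saddle should be inside bonding range yet should stay longer than a finished single bond. The forecaster reasoned that acetate should act as a fairly strong base in the gas phase, and that O6 must become nucleophilic for attack. So O6-H6 should be clearly stretched, with the proton roughly shared and closer to O6.

Now the calculation. In kind, the step is an acyl transfer from an acyl pyridinium ion to an alcohol, with a carboxylate taking the proton. The drawn charges are plain: N9 carries the plus in the isobutyryl pyrrolidinopyridinium, O5 carries the minus in the acetate, and the three products are neutral. Behind coordinates and energies stands OrbMol v2, a neural network potential. The potential was built to copy ωB97M-V with def2-TZVPD. The electronic energies were corrected by a small network trained on related steps at the potential's target DFT level. Gas-phase electronic energy is meant, counted from the reactant-side minimum; at the start of the path the molecules form one complex.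

For the two sides of the step, the computation returns a reaction energy of -11.7 kcal/mol, from the first minimum to the last, where the products stay together as one complex. The climb comes out as a barrier of 15.2 kcal/mol. The blind forecast of 14.0 kcal/mol for the barrier lies 1.2 kcal/mol under the calculated value. The start is one located arrangement of the partners, in one conformer, which need not be the lowest.

Next, the bonds. The bond orders are of Wiberg's kind, from GFN2-xTB. In the products C4 and N9 are no longer bonded. The reactant side has C4-N9 measuring 1.46 Å at the start of the path. The saddle point has a C4-N9 bond order of 0.81 at the transition state and C4-N9 measuring 1.53 Å in the transition state.

On the acetate side, H6-O5 forms. Here the saddle point shows an H6-O5 bond order of 0.60 and H6-O5 measuring 1.09 Å at the saddle. The product side has H6-O5 of length 1.04 Å at the path's product end.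

O6-C4 forms as well, and it joins the substrate to the isobutyryl group. The optimised saddle point shows an O6-C4 bond order of 0.38 at the saddle point and O6-C4 measuring 1.90 Å in the transition structure. The guess of 1.75 Å for O6-C4 is 0.15 Å shorter than the calculated value. The product side has O6-C4 at 1.35 Å in the path's last minimum.

That leaves O6-H6, which breaks. The reactant side has O6-H6 of length 1.00 Å at the reactant end. At the saddle point stand an O6-H6 bond order of 0.22 at the saddle and O6-H6 measuring 1.37 Å at the saddle point. The forecast of 1.20 Å for O6-H6 is 0.17 Å shorter than the calculated value. The guess that the proton would sit closer to O6 did not hold, since at the saddle it is closer to O5. Zero-point energy is missing from the electronic energies, while a hydrogen moves in this step. A hydrogen bond that is not drawn joins the former H6 to N9 at the end. Not drawn is a hydrogen bond at all three points, from a hydrogen on nitrogen that stays on its atom to an oxygen (two bonds from O5). The path ends with the pyridine off the carbon, and a shallow adduct in between cannot be ruled out at the reference level.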